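How high is the barrier in `C[C:5](C)=[N+:9]=[N-:4].c1cc(C[C:1]#[CH:7])co1>>C[C:5]1(C)[N:9]=[N:4][C:1](Cc2ccoc2)=[CH:7]1`, and what does its transition state look like?

Let us take it slowly, with the drawing in front of you, the way somebody would who has only the structures. The forecaster reasoned that the diazo compound would add across the triple bond as a dipole, with both of its ends bonding in one step.

The step drawn here, read from left to right, is a 1,3-dipolar cycloaddition of a diazo compound to an alkyne.

Partner A is `C[C:5](C)=[N+:9]=[N-:4]`, which bears N4, C5 and N9, and partner B is `[CH:7]#[C:1]Cc1ccoc1`, which bears C1 and C7. Now read the drawing atom by atom. C5 carries two methyl groups and is bonded to N9, and N9 is bonded to the terminal nitrogen N4. On the other molecule, C7 is the terminal carbon of the triple bond, and C1 bears a methylene group linked to a furan ring. Two new bonds form, C5-C7 and N4-C1, and a five-membered ring closes. The triple bond C7-C1 becomes a double bond, and C5-N9 drops to a single bond.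

So what did the structures suggest before any calculation? The forecaster reasoned that C5 would be the nucleophilic end of the dipole and that it would seek the terminal carbon C7. The forecaster assumed that C7 would carry the larger share of the lowest unoccupied orbital. The two methyl groups on C5 should make the dipole a better donor and lower the barrier, but they should also stand in the way at that end and take back part of the gain. The furylmethyl group on C1 was thought to act as an ordinary alkyl substituent. The forecaster judged the barrier from that balance. The forecaster expected the step to release energy, and it reasoned that the transition state would come early with both forming bonds still long. The forecaster reasoned that C5-C7 would be shorter than N4-C1 at that point, since the nitrogen end should be the less nucleophilic terminus.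

Now to the computed saddle point, which carries a single imaginary frequency of 439i cm-1. In the calculation, along the path the bonds change in one stage. The reacting atoms there form a ring of five atoms.

For the new carbon-carbon bond, the optimised structures have a C5-C7 distance of 1.50 Å at the product end of the path and a C5-C7 distance of 2.25 Å at the transition state. The forecast of 2.25 Å for C5-C7 turned out exactly right, which counts as a hit.

The new nitrogen-carbon bond comes next, with an N4-C1 distance of 1.44 Å at the product end of the path and an N4-C1 distance of 2.38 Å at the transition state. The forecast of 2.45 Å for N4-C1 turned out 0.07 Å too long, which counts as a hit.

Before we ask how far the bonds have come, a word on the quantities involved: charges are IAO charges and bond orders are Wiberg bond orders in the IAO basis, at B3LYP-D3(BJ)/def2-SVP. The two forming bonds show a bond order of 0.28 for C5-C7 at the transition state and a bond order of 0.22 for N4-C1. The bonds of the old framework stand at a bond order of 1.29 for C5-N9, a bond order of 2.59 for C7-C1 and a bond order of 2.27 for N9-N4. Turning to the vibration across the saddle, C5-C7 makes up 62% of the stretching of the two forming bonds in the imaginary mode, and N4-C1 makes up 38% of the stretching of the two forming bonds in the imaginary mode. Measured against the whole change, C5-C7 stands at 28% of its change in bond order at the transition state, and N4-C1 stands at 20% of its change in bond order. On average the two forming bonds stand at 24% of their change in bond order. The blind forecast that the transition state would be early holds: the saddle point is early.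

What about the electrons moving between the molecules? Partner A has given up 0.11 e of charge at the transition state, and partner B has taken up 0.11 e of charge at the transition state. For the separate molecules, the calculation places the HOMO of partner A at -5.4 eV at B3LYP-D3(BJ)/def2-SVP and the HOMO of partner B at -6.4 eV at B3LYP-D3(BJ)/def2-SVP. The gap from the HOMO of partner A to the LUMO of partner B at B3LYP-D3(BJ)/def2-SVP, 5.5 eV, and the gap from the HOMO of partner B to the LUMO of partner A at B3LYP-D3(BJ)/def2-SVP, 5.3 eV, are about the same.

That leaves the energies, and here is how to read them: unless the sentence names something else, read every energy as electronic energy at ωB97M-V/def2-TZVP on geometries from B3LYP-D3(BJ)/def2-SVP in the gas phase and every barrier as measured from the separated molecules. Splitting the climb by partner, the 14.7 kcal/mol of electronic energy to distort partner A, the 7.7 kcal/mol of electronic energy to distort partner B and the electronic interaction energy of -13.4 kcal/mol between them add up to the barrier of 9.0 kcal/mol in electronic energy above the separated molecules at B3LYP-D3(BJ)/def2-SVP in the gas phase. Over the whole step there is a -62.1 kcal/mol reaction energy at ωB97M-V/def2-TZVP//B3LYP-D3(BJ)/def2-SVP in the gas phase, in electronic energy, between the separate, relaxed molecules of the two sides. Now your main question, the height of the barrier: keeping the structures of the saddle point and of the minima on both sides as B3LYP-D3(BJ)/def2-SVP gave them, the barrier in electronic energy above the separated molecules in the gas phase is 9.0 kcal/mol at B3LYP-D3(BJ)/def2-SVP, 7.8 kcal/mol at B3LYP-D3(BJ)/6-31G(d), 11.0 kcal/mol at B3LYP-D3(BJ)/def2-TZVP, 10.8 kcal/mol at M06-2X/6-31G(d) and 11.8 kcal/mol at ωB97M-V/def2-TZVP. The blind forecast of 13.0 kcal/mol for the barrier in electronic energy above the separated molecules at ωB97M-V/def2-TZVP//B3LYP-D3(BJ)/def2-SVP in the gas phase turned out 1.2 kcal/mol too high, which counts as a hit.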